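The question is which bonds the step `c1coc([C:1]#[CH:8])n1.C[S:3][OH:4]>>C[S@:3](/[CH:8]=[CH:1]/c1ncco1)=[O:4]` makes and breaks, and between which named atoms. On the left, C1 carries the oxazole ring, attached at the ring carbon that lies between the ring oxygen and the ring nitrogen, while C8, at the other end of the triple bond, is the terminal alkyne carbon and carries one hydrogen. The second molecule is methanesulfenic acid: S3 carries a methyl group and O4, and O4 carries H4. As drawn, from left to right, this step is a syn addition of a sulfenic acid to an alkyne over five centres, giving the vinyl sulfoxide.

The right side is one molecule. Two bonds are new there, C1-H4 and C8-S3, and one is gone, O4-H4. H4 passes from O4 to C1. C1-C8, a triple bond in the alkyne, is drawn as a double bond in the product. C1 now bears the oxazole ring, the former H4 and C8, and C8 bears its own hydrogen, S3 and C1. S3 bears the methyl group, C8 and O4, and is drawn as a stereocentre. The sulfur-oxygen bond, single in the acid, is drawn double in the sulfoxide. Across the new double bond, S3 and H4 are drawn on one side, and the oxazole ring stands opposite S3.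

By reaction energy is meant the difference between the separate, relaxed molecules of the two sides; electronic energies in the gas phase are used throughout; the geometries come from B3LYP-D3(BJ)/def2-SVP and stay the same at both levels. At B3LYP-D3(BJ)/def2-SVP this step's reaction energy is -31.1 kcal/mol; at B3LYP-D3(BJ)/def2-TZVP it is -37.9 kcal/mol: the reaction energy shifts by -6.8 kcal/mol. Among the 339 steps counted for this class, the shift has a median of -6.0 kcal/mol, eight of ten from -6.6 kcal/mol to -4.5 kcal/mol; this step, one of those counted, lies under that span. Given a further step of the class, take 6.0 kcal/mol off its reaction energy at B3LYP-D3(BJ)/def2-SVP to estimate the one at B3LYP-D3(BJ)/def2-TZVP, give or take 1.5 kcal/mol, that span's farthest reach from its median; the margin is on the shift between the two levels alone, not on how accurate either level is. For this step the rule yields -31.1 kcal/mol less 6.0 kcal/mol, that is -37.1 kcal/mol; the value computed at B3LYP-D3(BJ)/def2-TZVP is -37.9 kcal/mol, a gap of 0.8 kcal/mol, inside the margin; without the median shift the two values lie 6.8 kcal/mol apart; since the margin is the span's longer side, a step beyond the end nearer the median can still lie inside it.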